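`O=S(=O)(c1ccccc1)[CH:7]=[N+:3]=[N-:8].C[C:5]#[CH:4]>>C[C:5]1=[CH:4][N:8]=[N:3][C@@H:7]1S(=O)(=O)c1ccccc1`

`O=S(=O)(c1ccccc1)[CH:7]=[N+:3]=[N-:8].CO[C:5]#[CH:4]>>CO[C:5]1=[CH:4][N:8]=[N:3][C@H:7]1S(=O)(=O)c1ccccc1`

The pair shown is made of two reactions of a single class: from left to right as drawn, a 1,3-dipolar cycloaddition of a diazo compound to an alkyne each time.

The two reactions differ at a single place: the methyl member carries a methyl group on C5, and the methoxy member carries a methoxy group there, bonded to C5 through its oxygen. On the left-hand side of each reaction stand two separate molecules. One of them is a diazo compound, the same in both members: C7 bears one hydrogen and a phenylsulfonyl group and is doubly bonded to N3, which is doubly bonded to the terminal N8, with a formal positive charge on N3 and a formal negative charge on N8. The other is an alkyne, in which C4, bearing one hydrogen, is triply bonded to C5. On the right-hand side of each reaction stands one molecule with a ring of five atoms: C7, N3, N8, C4 and C5. In both members two bonds are new there, C7-C5 and N8-C4. No bond between two atoms of the left-hand side is gone. C7-N3 drops to a single bond, C5-C4 drops to a double bond, and the formal charges on N3 and N8 are gone. The changed group stands directly on C5, an atom whose bonds change, on both sides: on the left-hand side on an alkyne carbon, on the right-hand side on a ring carbon joined to C7 and C4.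

Both reaction energies are defined alike: the difference between the separate, relaxed molecules of the two sides, with the left-hand side subtracted; the reaction energies compared are electronic ones, from the single level B3LYP-D3(BJ)/def2-SVP; two reaction energies within 1.0 kcal/mol of each other are too close to call; otherwise the more negative one is named as the lower; reactants and products keep their gas-phase structures, and the solvent model is applied to these in a single-point calculation.

In the gas phase the reaction energy of the methyl member is -57.3 kcal/mol and that of the methoxy member -65.1 kcal/mol; the difference comes to 7.8 kcal/mol, and the lower value belongs to the methoxy member.

The reaction energies in a conductor-like polarizable continuum model of toluene are -57.1 kcal/mol (the methyl member) and -65.9 kcal/mol (the methoxy member); the difference comes to 8.8 kcal/mol, and the lower value belongs to the methoxy member.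

The difference, the methoxy member's reaction energy less the methyl member's, is what a formal exchange would cost or give: the methoxy member's reaction forwards together with the methyl member's backwards.

From the gas phase to the conductor-like model of toluene, +0.2 kcal/mol is the shift of the methyl member's reaction energy and -0.8 kcal/mol that of the methoxy member's; the difference was -7.8 kcal/mol and becomes -8.8 kcal/mol: a change of 1.0 kcal/mol.

Within the class (329 counted pairs from 315 reactions), the median shift of a reaction energy is 0.5 kcal/mol in size, the median change of a difference 0.3 kcal/mol; eight in ten differences change by 0.8 kcal/mol or less; for the 261 pairs that can be ranked in the gas phase, the ranking in the conductor-like model of toluene is the same in 241, reversed in none and too close to call in 20; that count includes this pair.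

Looking ahead to the next pair of this class, take the difference in the conductor-like model of toluene to be its value in the gas phase: within 0.8 kcal/mol of that value eight times out of ten; of the 261 ranked pairs the ranking survives in 241; the 0.3 kcal/mol of a difference compares with 0.5 kcal/mol for a reaction energy on its own: larger, though not double; whether the continuum model is right in itself, these counts do not say.

Held against that rule, this pair's difference changes by 1.0 kcal/mol, outside the rule's 0.8 kcal/mol; and the methoxy member keeps the lower reaction energy from the gas phase to the conductor-like model of toluene.

How often such an estimate holds was counted on some computed cases of the class; for further cases it may hold less often.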